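In `COc1cccc([C:8]#[N+:1][O-:5])c1` the carbon C8 carries a meta-methoxyphenyl ring and is triple-bonded to N1; N1 bears a formal positive charge, and O5, bonded to N1, bears a formal negative charge. In `CO[C:9]#[CH:2]` the carbon C9 carries a methoxy group, and its triple-bond partner C2 carries a hydrogen. The two molecules meet in `COc1cccc([C:8]#[N+:1][O-:5])c1.CO[C:9]#[CH:2]>>COc1cccc(-[c:8]2[n:1][o:5][cH:2][c:9]2OC)c1`. As drawn, from left to right, this step is a 1,3-dipolar cycloaddition of a nitrile oxide to an alkyne. The new bonds are C8-C9 and O5-C2. In the product the methoxy group stands on C9, next to C8 and its aryl ring, while C2 keeps its hydrogen. That product holds a five-membered ring of C8, N1, O5, C2 and C9. At the transition state the reacting atoms form a ring of five atoms.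

The forecaster reasoned that the linear dipole must bend and the alkyne must distort. It expected the methoxy group on the alkyne to narrow the gap to the empty orbital of the nitrile oxide. That should bring the barrier somewhat below that of an unactivated alkyne. The forecaster judged that the meta-methoxyphenyl ring would neither raise nor lower the barrier much. The forecaster argued that two pi bonds would be exchanged for two sigma bonds. It expected the weak pi system of the nitrile oxide to be one of those lost. It also expected the new aromatic ring to add to the energy released.

For the energies that follow, unless something else is named, an energy here is an electronic energy at ωB97M-V/def2-TZVP on geometries from B3LYP-D3(BJ)/def2-SVP in the gas phase and a barrier is counted from the separated molecules. The calculation gives a barrier that comes to 16.2 kcal/mol in electronic energy above the separated molecules at ωB97M-V/def2-TZVP//B3LYP-D3(BJ)/def2-SVP in the gas phase. As for the climb, the blind forecast of 13.0 kcal/mol for the barrier in electronic energy above the separated molecules at ωB97M-V/def2-TZVP//B3LYP-D3(BJ)/def2-SVP in the gas phase proved 3.2 kcal/mol too low.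

With zero-point energy the step has a barrier that comes to 16.7 kcal/mol in electronic energy with zero-point energy above the separated molecules at ωB97M-V/def2-TZVP//B3LYP-D3(BJ)/def2-SVP in the gas phase. Going from electronic energy to electronic energy with zero-point energy at B3LYP-D3(BJ)/def2-SVP in the gas phase moves the barrier, counted from the separated molecules, by 0.5 kcal/mol: the two values count as about the same. Enthalpy gives a barrier that comes to 16.4 kcal/mol in enthalpy above the separated molecules at ωB97M-V/def2-TZVP//B3LYP-D3(BJ)/def2-SVP in the gas phase. Going from electronic energy to enthalpy at B3LYP-D3(BJ)/def2-SVP in the gas phase moves the barrier, counted from the separated molecules, by 0.2 kcal/mol: the two values count as about the same. The free energy of activation is the free-energy difference between the transition state and the reactants, the quantity that fixes a rate constant in transition-state theory. The harmonic treatment of the vibrations yields a barrier that comes to 28.7 kcal/mol in free energy (harmonic, 1 atm) above the separated molecules at ωB97M-V/def2-TZVP//B3LYP-D3(BJ)/def2-SVP in the gas phase. Going from electronic energy to free energy (harmonic, 1 atm) at B3LYP-D3(BJ)/def2-SVP in the gas phase raises the barrier, counted from the separated molecules, by 12.5 kcal/mol. With the low modes treated after Grimme, the step has a barrier that comes to 29.7 kcal/mol in free energy (low modes after Grimme, 1 atm) above the separated molecules at ωB97M-V/def2-TZVP//B3LYP-D3(BJ)/def2-SVP in the gas phase. A change of standard state in that treatment leads to a barrier that comes to 27.8 kcal/mol in free energy (low modes after Grimme, 1 M) above the separated molecules at ωB97M-V/def2-TZVP//B3LYP-D3(BJ)/def2-SVP in the gas phase. The harmonic counterpart is a barrier that comes to 26.8 kcal/mol in free energy (harmonic, 1 M) above the separated molecules at ωB97M-V/def2-TZVP//B3LYP-D3(BJ)/def2-SVP in the gas phase.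

The step has a reaction energy that comes to -80.0 kcal/mol in electronic energy between the minima at the two ends of the path at ωB97M-V/def2-TZVP//B3LYP-D3(BJ)/def2-SVP in the gas phase. The geometry level has a reaction energy that comes to -75.5 kcal/mol in electronic energy between the minima at the two ends of the path at B3LYP-D3(BJ)/def2-SVP in the gas phase. The separated molecules give a reaction energy that comes to -87.2 kcal/mol in electronic energy between the separate, relaxed molecules of the two sides at ωB97M-V/def2-TZVP//B3LYP-D3(BJ)/def2-SVP in the gas phase. The blind forecast of -72.0 kcal/mol for the reaction energy in electronic energy between the separate, relaxed molecules of the two sides at ωB97M-V/def2-TZVP//B3LYP-D3(BJ)/def2-SVP in the gas phase proved 15.2 kcal/mol too high.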